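Which groups sit on or next to the reacting atoms in `C[C:6]1=[C:1](Oc2ccccc2)[CH2:5][CH:8]=[CH:2][CH2:10]1>>C[c:6]1[c:1](Oc2ccccc2)[cH:5][cH:8][cH:2][cH:10]1.[H][H]`? The carbons that give up hydrogen are C5 and C10, the two methylene carbons of the ring. C5 holds H5 and one further hydrogen, and C10 holds H10 and one further hydrogen; neither carbon bears any other group. C5 has C1 and C8 as its ring neighbours. C1 bears a phenoxy group through its oxygen, and C8 bears one hydrogen. C10 has C6 and C2 as its ring neighbours. C6 bears a methyl group, and C2 bears one hydrogen.

What are the molecules? The reactant `C[C:6]1=[C:1](Oc2ccccc2)[CH2:5][CH:8]=[CH:2][CH2:10]1` is a six-membered carbon ring with two ring double bonds, C1-C6 and C2-C8. One of these double bonds carries the methyl group and the phenoxy group on its two carbons, and the other carries hydrogen alone. C5 and C10 are each joined to both double bonds, and two carbons separate them on either way round the ring. The products are `Cc1ccccc1Oc1ccccc1`, a diaryl ether whose one benzene ring has the methyl group and the phenoxy oxygen on neighbouring carbons, and `[H][H]`, dihydrogen.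

As drawn, from left to right, this step is a loss of dihydrogen from a cyclohexa-1,4-diene to an arene.

Which bonds are made and lost? Two bonds break: H5-C5 and C10-H10. One bond forms: H5-H10. The new bond joins a hydrogen taken from C5 to a hydrogen taken from C10, and each of these two carbons keeps its other hydrogen.

What becomes of the ring? It keeps all six of its carbons. In the reactant, C1-C6 and C2-C8 are drawn double, while C5-C1, C5-C8, C6-C10 and C10-C2 are drawn single. In the product, all six of these are bonds of one benzene ring. The methyl group stays on C6 and the phenoxy group stays on C1, and the second phenyl ring, joined through the oxygen, takes part in none of these bond changes.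

How far a bond has come means the share that it has made of its change in Wiberg bond order between the path's two ends; energies are electronic, at B3LYP-D3(BJ)/def2-SVP, in the gas phase, counted from the minimum at the reactant end of the path.

48.3 kcal/mol is the barrier, -0.9 kcal/mol the reaction energy.

At the saddle point H5-H10 measures 1.04 Å (bond order 0.43), H5-C5 measures 1.51 Å (bond order 0.46) and C10-H10 measures 1.50 Å (bond order 0.46).

There the three forming and breaking bonds have come 48% of their way on the mean; in its class, 45 steps computed alike, the median is 47% and eight of ten lie between 46% and 48%: this step lies at the upper edge of that span, within a point of its end.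

Up to a reaction energy of -3.4 kcal/mol, their median, these steps make up the more downhill half, with saddle points at a median of 46%; the other half at 48%: in this class the bonds have come less far at the saddle points of the more downhill steps; this step is of the less downhill half.

Beside two other classes computed alike, from the most downhill on, each with its median reaction energy and the median of how far the bonds have come at its saddle points: 145 steps of the kind a 1,3-dipolar cycloaddition of an azide to an alkyne: -66.6 kcal/mol, 22%; 299 steps of the kind a 1,3-dipolar cycloaddition of a sulfine (a thiocarbonyl oxide) to an alkene: -30.6 kcal/mol, 37%; this step's own class, 45 steps: -3.4 kcal/mol, 47%.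

A next step of this step's class has one point to allow for around the class's median: eight of ten or more of its steps keep within that; less far the more downhill that next step is. At the more reliable ωB97M-V/def2-TZVP the median reaction energy for the 1,3-dipolar cycloaddition of a sulfine to an alkene would be about -27 kcal/mol in place of -30.6 kcal/mol.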